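A: The first reaction is `[H]/N=C\[N:5](C)[O:9][CH:2]=C>>[H]/N=C\[N+:5](C)([O-:9])[CH:2]=C`, and the second reaction is `C[C:12](C[CH2:3][OH:10])=[O:8]>>C[CH:12](C[CH:3]=[O:10])[OH:8]`.

B: Start with the first reaction and the atom N5. Name what it carries at the start.

A: N5 has three neighbours: a methyl group, O9 and the carbon of an imine. That carbon carries a hydrogen and is double-bonded to a nitrogen, and that nitrogen carries a hydrogen of its own.

B: Now O9 and the vinyl group on it.

A: O9 sits between N5 and C2. C2 is the inner carbon of the vinyl group: it bears a hydrogen and is double-bonded to a methylene end.

B: Which bonds change around C2?

A: C2-O9 breaks and N5-C2 forms. Both bonds that change meet at C2, and the vinyl group passes from O9 to N5. C2 keeps its double bond and its hydrogen, and N5 and O9 stay bonded to each other.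

B: That leaves N5 with four neighbours and O9 with one.

A: Yes, and the product is drawn with formal charges that the reactant lacks: a plus on N5 and a minus on O9.

B: The imine nitrogen bears a hydrogen. Does that group take part?

A: It stays as it is. The imine double bond is drawn the same on both sides, and its two hydrogens keep their atoms. The hydrogens of the methyl group and of the vinyl group keep theirs too. All the change lies among N5, O9 and C2. Each barrier is counted from the minimum at the reactant end of the path; all stand at ωB97M-V/def2-TZVP on geometries from B3LYP-D3(BJ)/def2-SVP in the gas phase. Temperature 298.15 K; zero-point and thermal terms from a frequency calculation at B3LYP-D3(BJ)/def2-SVP. From electronic energy to free energy, the first reaction's barrier in kcal/mol reads 58.6 (electronic energy), 56.7 (zero-point energy added), 56.4 (enthalpy), 57.4 (free energy, harmonic, 1 atm), 57.2 (free energy, low modes after Grimme, 1 M).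

B: Turn to the second reaction and C12, the carbonyl carbon of the ketone.

A: C12 carries a methyl group, the double bond to O8 and a methylene carbon. That methylene carbon links it to C3, a further methylene carbon. C3 bears the hydroxyl group made of O10 and H10, and H3 is one of the two hydrogens on C3. The chain has a ketone at one end and a primary alcohol at the other.

B: Follow H3 and H10.

A: H3 leaves C3 and arrives on C12: C3-H3 breaks and C12-H3 forms. H10 leaves O10 and arrives on O8: O10-H10 breaks and O8-H10 forms. In the calculation the reacting atoms form a ring of six atoms at the saddle point.

B: Then the bonds between carbon and oxygen, C12-O8 and C3-O10.

A: C12-O8 drops to a single bond and C3-O10 rises to a double bond. C12 goes from three neighbours to four, and C3 goes from four to three. The product has an aldehyde at C3 and a secondary alcohol at C12, with O8 and H10 as its hydroxyl group and the former H3 on C12. The methyl group and the methylene carbon in the middle of the chain stand where they stood. The ketone and the primary alcohol are gone. The barrier of the second reaction, kind by kind, in kcal/mol: 59.8 (electronic energy), 55.1 (with zero-point energy), 54.4 (enthalpy), 56.3 (free energy, harmonic, 1 atm), 56.0 (free energy, low modes after Grimme, 1 M). From 1 atm to 1 M neither free-energy barrier moves: in each reaction one species becomes one saddle point. The low modes' treatment after Grimme moves the first reaction's barrier by -0.2 and the second's by -0.3 kcal/mol in the last step, apart from the standard state.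

B: Put the two drawings next to each other, starting from the vinyl group on C2.

A: In the first reaction a carbon group changes its point of attachment, from an oxygen to a nitrogen. Every bond that changes there joins two heavy atoms. In the second reaction two hydrogens change their points of attachment, and the carbonyl group changes its place along the chain.

B: The charges on N5 and O9 appear in the product of the first reaction alone.

A: Right: the product of the second reaction is drawn with no formal charges at all. Both reactions do keep every atom of the reactant in the product. Both also have oxygen among the atoms at the changing bonds. The double bonds of the first reaction are drawn unchanged on both sides, while in the second reaction the double bond to oxygen passes from one end of the chain to the other. Set side by side, in the second reaction a hydrogen is among the atoms whose bonds form or break, in the first reaction none is; both start from one molecule and end as one; the two are paired because their electronic barriers lie within 5.0 kcal/mol, their heavy atoms within three, they share no molecule and are not of one class. The second reaction's barrier is the higher by 1.2 kcal/mol in electronic energy and the lower by 1.2 kcal/mol in free energy (low modes after Grimme, 1 M): the two have changed places. Step by step, the first reaction's barrier less the second's changes by +2.8 with zero-point energy, by +0.4 on the way to enthalpy, by -0.9 on the way to free energy and by +0.1 kcal/mol in the last step; a plus raises the first reaction's barrier against the second's. Of the four steps zero-point energy moves the gap most; among pairs of this kind (a hydrogen at the changing bonds in one reaction alone; both from one molecule to one) chosen as this one is, computed alike, in which one step leads at all, it is that step in 74 of every 100; what zero-point energy gives, the step to free energy takes back in part. Zero-point energy shifts the second reaction's barrier by -4.7 and the first reaction's by -1.9 kcal/mol; the lower of the two steps is the second reaction's.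

B: C3-H3 sits on C3, the carbon that carries O10 at the alcohol end of the chain in the second reaction as drawn.

A: Before anything changes the first reaction has eight bonds to hydrogen as drawn, the second eight. The first reaction has eight modes above 2,500 cm-1 in the reactant and eight at the saddle point; the second has eight and six; in both the first count equals the number of bonds to hydrogen atoms; C3-H3 and O10-H10, the two bonds to hydrogen that break in the second reaction, stand beside two such modes that are missing at its saddle point; the first reaction has no bond to hydrogen that breaks and keeps every such mode. Of the two zero-point steps the modes above 2,500 cm-1 give +0.1 in the first reaction and -9.5 kcal/mol in the second, the lower in the second reaction; all other modes together give -2.0 in the first and +4.8 kcal/mol in the second. The zero-point step is the lower where a hydrogen is among the atoms whose bonds form or break, as in 79 of 100 pairs of this kind; here every pair of the kind is counted, whichever step leads, and only the two zero-point steps are compared. The modes above 2,500 cm-1 are the stretches of the bonds to hydrogen; in the second reaction the two bonds to hydrogen that break have no such stretch at the saddle point, and these stretches' zero-point energy comes off the barrier; all other modes together close again 6.8 kcal/mol of the gap of 9.6 kcal/mol that the modes above 2,500 cm-1 put between the two zero-point steps.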